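`CCC[N+:7]([B-:6](F)(F)[CH2:4][CH:5]=[CH2:9])=[CH2:1]`

The bond to make is C9-C1 and the bond to break is C4-B6, in the step `CCC[N+:7]([B-:6](F)(F)[CH2:4][CH:5]=[CH2:9])=[CH2:1]>>CCC[N:7]([B:6](F)F)[CH2:1][CH2:9][CH:5]=[CH2:4]`. The step drawn here, read from left to right, is a transfer of the allyl group from boron to the imine carbon within the adduct of an allylborane with an imine, over a ring of six, giving an aminoborane. In the reactant, B6 carries two fluorine atoms and the formal negative charge, and it holds the allyl chain at its methylene end, C4. The chain runs from C4 to C5, which bears one hydrogen, and C5 is double-bonded to the terminal methylene carbon C9. N7 carries the formal positive charge, a propyl group and B6, and it is double-bonded to C1, a methylene carbon. C9-C1 forms and C4-B6 breaks. C9-C5 drops to a single bond, C5-C4 rises to a double bond, and N7-C1 drops to a single bond. In the product, the nitrogen bears a chain of four carbons, running from C1 through C9 and C5 to the terminal methylene carbon C4. B6 has three neighbours there, two fluorine atoms and N7, and neither B6 nor N7 carries a formal charge. The ring of reacting atoms at the saddle point is a boat. All barriers rest on electronic energies from B3LYP-D3(BJ)/def2-SVP; the structures are the gas-phase ones throughout, and a solvent model is laid on them in single-point calculations; barriers are heights above the reactant at its lowest located minimum. For this step a barrier of 11.2 kcal/mol in the gas phase stands beside one of 13.0 kcal/mol in a conductor-like polarizable continuum model of toluene: a change of +1.8 kcal/mol. Taking the 192 counted steps of the class together, the barrier shifts by a median of +1.1 kcal/mol, in eight of ten steps by +0.6 kcal/mol to +1.8 kcal/mol; this step belongs to those counted and lies at the upper edge of that span. Should a further step of the class come up, add 1.1 kcal/mol to its barrier in the gas phase to estimate the one in the conductor-like model of toluene, the margin being 0.7 kcal/mol, the span's greatest distance from the median; that margin is on the change of medium alone; the margin of this class is larger than half of its median shift (0.7 kcal/mol against 1.1 kcal/mol): in eight of ten counted steps the barrier shifts the same way, by +0.6 kcal/mol at one end and +1.8 kcal/mol at the other, so the class gives the direction and not the size. This step's barrier by the rule is 11.2 kcal/mol plus 1.1 kcal/mol, which is 12.3 kcal/mol; in the conductor-like model of toluene the calculation finds 13.0 kcal/mol, a distance of 0.7 kcal/mol, inside the margin; without the 1.1 kcal/mol of the rule the gap is 1.8 kcal/mol.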